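The reactant `[O:8]=[C:3](O)C[C:1]1([OH:5])CC[CH2:2]1` is a four-membered carbon ring in which one ring carbon, C1, bears a hydroxyl group, O5 with its hydrogen H5. The same carbon bears a methylene arm that ends in a carboxylic acid group. C3 is the carbon of that acid group and O8 is its doubly bonded oxygen. C2 is a ring methylene next to C1.

What has to change to reach the product `[O:5]=[C:1]1CC[CH2:2][C:3](O)([OH:8])C1`? C3-C2 forms and C2-C1 breaks, so the ring takes in the methylene arm and C3 and becomes six-membered. O8-H5 forms and O5-H5 breaks. As drawn, C1-O5 rises to a double bond and C3-O8 drops to a single bond. C1 ends as a ketone carbon, and C3 ends with two hydroxyl groups. With labels, the reaction is `O[C:3](C[C:1]1([OH:5])CC[CH2:2]1)=[O:8]>>O[C:3]1([OH:8])C[C:1](=[O:5])CC[CH2:2]1`.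

What would one expect from the structures alone? The forecaster reasoned that the hydroxyl group on C1 would act as the pushing group. It reasoned that O5 would take on alkoxide character as H5 leaves, and that this would press on the migrating bond. The forecaster thought that a proton arriving on O8 would make C3 a readier target for C2. The forecaster argued that adding a carbon to an acid carbonyl should be demanding, that the proton would have to move without any helper, and that opening the small ring should take something off the cost. On the sequence, the forecaster expected O5-H5 to stretch ahead of the making of O8-H5, with the proton motion triggering the migration. The forecaster pictured the heavy-atom motion as a second phase, so it expected two stages through one transition state. The forecaster judged that the saddle point should sit midway, because the proton and the migrating bond would both be partly through their changes there.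

Two conventions are needed for what comes next. For the energies, the level is B3LYP-D3(BJ)/def2-SVP in the gas phase and the energies are given in electronic energy, unless something else is named; a barrier is counted from the minimum at the reactant end of the path. For the bonds, by bond order is meant the Wiberg bond order in the IAO basis, by charge the IAO charge.

Where do the four reacting atom pairs stand at the reactant end of the stretch? In the calculation, 1% into the stretch of the path in which the bonds change, the electronic energy at B3LYP-D3(BJ)/def2-SVP in the gas phase stands at 19.2 kcal/mol above the minimum at the reactant end of the path; C3-C2 is 2.58 Å long (bond order 0.02), O8-H5 is 1.69 Å long (0.10), C2-C1 is 1.74 Å long (0.88), O5-H5 is 0.98 Å long (0.76).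

How high is the top of the path? The computed path has a barrier of 57.5 kcal/mol in electronic energy above the minimum at the reactant end of the path at B3LYP-D3(BJ)/def2-SVP in the gas phase. A single-point energy on the same geometries yields a barrier of 64.1 kcal/mol in electronic energy above the minimum at the reactant end of the path at ωB97M-V/def2-TZVP//B3LYP-D3(BJ)/def2-SVP in the gas phase. On the height, the blind forecast of 42.0 kcal/mol for the barrier in electronic energy above the minimum at the reactant end of the path at B3LYP-D3(BJ)/def2-SVP in the gas phase lies 15.5 kcal/mol under the calculated value.

Where along the stretch does that top lie? The reacting atoms form a ring of six atoms there, and the transition state lies at 33% of the stretch of the path in which the bonds change. The blind forecast that the transition state would be central holds: judged by how far the bond changes have come, the transition state is central.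

How do the two proton bonds stand relative to each other at the top? By the computed bond orders, at the transition state, O5-H5 and O8-H5 are about equally far along. As for the sequence of these two along the path, the blind forecast that O5-H5 would change before O8-H5 along the path stays open: the calculation does not settle it.

Does the path show separate phases? Regarding its shape: the forecast that the path would run in two stages does not hold: the path runs in one stage.

What remains to look at on the product side is the new carbon-carbon contact, the distance between the two carbons that have parted, and the place of H5 between the two oxygens. There, 75% into the stretch of the path in which the bonds change, the electronic energy at B3LYP-D3(BJ)/def2-SVP in the gas phase stands at 22.6 kcal/mol above the minimum at the reactant end of the path; C3-C2 is 1.84 Å long (bond order 0.84), O8-H5 is 0.98 Å long (0.77), C2-C1 is 2.47 Å long (0.01), O5-H5 is 1.73 Å long (0.10).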